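`CC(C)(c1ccc([N+](=O)[O-])cc1)[C:5]#[CH:9].Cl[B:2](Cl)[Cl:8]>>CC(C)(c1ccc([N+](=O)[O-])cc1)/[C:5](=[CH:9]/[Cl:8])[B:2](Cl)Cl`

`CC(C)(c1c(F)c(F)c(F)c(F)c1F)[C:5]#[CH:9].Cl[B:2](Cl)[Cl:8]>>CC(C)(c1c(F)c(F)c(F)c(F)c1F)/[C:5](=[CH:9]/[Cl:8])[B:2](Cl)Cl`

Each of the two reactions drawn here, read from left to right, is a haloboration of an alkyne, boron and the halogen adding to one side over four centres.

What stays the same in the 4-nitrophenyl member and the pentafluorophenyl member is the reacting part of each molecule. The boron partner in each is boron trichloride, with three chlorines on B2, one of them labelled Cl8. The other partner in each is a terminal alkyne: C9 carries the hydrogen, and C5 is bonded to a quaternary carbon that also holds two methyl groups and a benzene ring. In each member, C5-B2 forms, C9-Cl8 forms and B2-Cl8 breaks. The triple bond C5-C9 becomes a double bond, and the two unlabelled chlorines stay on B2.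

The one group changed is the ring substituted on that quaternary carbon. The 4-nitrophenyl member has a nitro group on the ring carbon opposite the point of attachment, and hydrogen on the other four free ring positions. The pentafluorophenyl member has fluorine on all five free ring positions. In neither member is the ring bonded to a reacting atom. It stands on the quaternary carbon next to C5, with that one carbon between the ring and C5.

Each product is an alkene with a dichloroboryl group on C5, and with Cl8 and the hydrogen on C9. C5 also keeps the quaternary carbon, with its two methyl groups and the ring of that member.

At 1.0 kcal/mol or less a gap counts as too close to call; the kind of energy and the level stay the same throughout: electronic energy, at B3LYP-D3(BJ)/def2-SVP; either member's barrier starts from the separated molecules; each structure is the one optimised in the gas phase, with the solvent model added by a single-point calculation.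

For the 4-nitrophenyl member the barrier in the gas phase is 14.8 kcal/mol, for the pentafluorophenyl member it is 13.0 kcal/mol; the pentafluorophenyl member's is the lower by 1.8 kcal/mol.

In a conductor-like polarizable continuum model of toluene the calculation gives 12.4 kcal/mol for the 4-nitrophenyl member and 11.2 kcal/mol for the pentafluorophenyl member: the two lie 1.2 kcal/mol apart, and the pentafluorophenyl member has the lower barrier.

Between the gas phase and the conductor-like model of toluene the two barriers move by -2.4 kcal/mol (the 4-nitrophenyl member) and -1.8 kcal/mol (the pentafluorophenyl member): the gap (the pentafluorophenyl member's barrier less the 4-nitrophenyl member's) goes from -1.8 kcal/mol to -1.2 kcal/mol and so moves by 0.6 kcal/mol.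

For the 50 pairs counted in this class, which 59 reactions make up, a barrier's move has a median size of 1.9 kcal/mol, a gap's move one of 0.2 kcal/mol, and eight of ten gaps move by no more than 1.0 kcal/mol; taken over the 34 pairs whose gap is called in the gas phase: the same order in the conductor-like model of toluene in 32, the other order in none, too close to call in 2; this pair is among those counted.

Should a further pair of this class come up, the gap in the gas phase stands for the gap in the conductor-like model of toluene, give or take 1.0 kcal/mol in eight cases of ten; against a gap's 0.2 kcal/mol, a barrier's own median move is 1.9 kcal/mol: twice as much or more; none of these numbers says how accurate the continuum model is.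

This pair's gap moves by 0.6 kcal/mol, within the allowance of 1.0 kcal/mol; and the order stands: the lower barrier is the pentafluorophenyl member's in the gas phase and in the conductor-like model of toluene.

How often such an estimate holds was counted on some computed cases of the class; for further cases it may hold less often.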